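`N/[CH:1]=[C:5](N)\[N:9]=[N:2]/[H]`

The forecaster thought at once of H2 and of the place it could reach. The step as drawn is `N/[CH:1]=[C:5](N)\[N:9]=[N:2]/[H]>>N[CH2:1][C:5](N)=[N+:9]=[N-:2]`.

What do the structures show? H2 is bonded to N2, the terminal atom of the chain C1, C5, N9, N2, and an amino group stands on each of the carbons C1 and C5. C1-H2 forms and N2-H2 breaks, so H2 passes from one end of the chain to the other. C5-C1 drops to a single bond and C5-N9 rises to a double bond. The reacting atoms form a ring of five atoms: H2, N2, N9, C5 and C1.

What might the height of the climb be? The forecaster reasoned, mistakenly, that the amino group on C1 would make C1 a good acceptor for a proton-like hydrogen; that group in fact gives its π electron density to the far carbon, C5. The amino group on C5 was expected to ease the change at C5 and N9. The forecaster assumed that H2 would already face C1 and that no prior isomerisation would be needed. Against that, a five-atom cyclic transfer should bend the moving hydrogen and give poor overlap at both ends. The forecaster judged such a shift costly by nature and guessed a figure for the barrier on those grounds.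

And the look of the saddle point? The product was expected to lie somewhat lower in energy than the reactant, and so the transition state should not be strongly late. The long reach to carbon should keep C1-H2 extended while N2-H2 should already be well stretched. The forecaster concluded that the transition state would be central, with C1-H2 the longer of the two bonds to H2.

How high is the barrier in the calculation? What follows is electronic energy at M06-2X/def2-TZVP on geometries from B3LYP-D3(BJ)/def2-SVP in the gas phase wherever nothing else is named, with each barrier counted from the minimum at the reactant end of the path. Keeping the structures of the saddle point and of the minima on both sides as B3LYP-D3(BJ)/def2-SVP gave them, the barrier in electronic energy above the minimum at the reactant end of the path in the gas phase is 40.2 kcal/mol at B3LYP-D3(BJ)/def2-SVP, 43.9 kcal/mol at ωB97M-V/def2-TZVP and 45.8 kcal/mol at M06-2X/def2-TZVP. The blind forecast of 34.0 kcal/mol for the barrier in electronic energy above the minimum at the reactant end of the path at M06-2X/def2-TZVP//B3LYP-D3(BJ)/def2-SVP in the gas phase came out 11.8 kcal/mol too low.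

How do the two ends of the path compare? The calculation has a reaction energy in electronic energy between the minima at the two ends of the path at M06-2X/def2-TZVP//B3LYP-D3(BJ)/def2-SVP in the gas phase that comes to -2.3 kcal/mol.

Where does H2 stand between its two partners? On the carbon side the optimised structure has C1-H2 at 1.39 Å at the transition state, with C1-H2 at 1.11 Å at the product end of the path. The blind forecast of 1.45 Å for C1-H2 at the transition state came out 0.06 Å too long, which counts as a hit. On the nitrogen side comes N2-H2 at 1.47 Å, with N2-H2 at 1.05 Å at the reactant end of the path. The blind forecast of 1.30 Å for N2-H2 at the transition state came out 0.17 Å too short. The guess that C1-H2 would be the longer of the two bonds to H2 did not hold.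

How far have the bonds come? By bond order is meant the Wiberg bond order in the IAO basis, by charge the IAO charge, at B3LYP-D3(BJ)/def2-SVP. The two bonds to H2 carry a bond order of 0.50 for C1-H2 at the transition state and a bond order of 0.41 for N2-H2. The remaining bonds of the ring show a bond order of 1.96 for N9-N2, a bond order of 1.19 for C5-C1 and a bond order of 1.22 for C5-N9. C1-H2 stands at 53% of its change in bond order, and N2-H2 stands at 55% of its change in bond order. The path has a single stage, and along the path N2-H2 and C1-H2 change together. The computed path has a synchronicity of 0.98 at the transition state. The blind forecast that the transition state would be central holds: this is a central transition state.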